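`CC(C)/[CH:9]=[S+:8]/[O-:2].CC[C:6](C)=[CH2:3]>>CC[C@:6]1(C)[C@H:9](C(C)C)[S:8][O:2][CH2:3]1`

`CC(C)/[CH:9]=[S+:8]/[O-:2].C[C:6](c1ccoc1)=[CH2:3]>>CC(C)[C@H:9]1[S:8][O:2][CH2:3][C@@:6]1(C)c1ccoc1`

Each of the two reactions drawn here, read from left to right, is a 1,3-dipolar cycloaddition of a sulfine (a thiocarbonyl oxide) to an alkene.

One change separates the two: C6 carries an ethyl group in the ethyl member and a 3-furyl group in the 3-furyl member. That furyl group is a five-membered ring of four carbons and one oxygen, bonded to C6 through a ring carbon that does not touch the ring oxygen. The rest is common to both members. C6 also carries a methyl group and is double-bonded to C3, the methylene end of the alkene. The sulfine partner is the same molecule in each: C9 bears an isopropyl group and a hydrogen and is double-bonded to S8, and S8 is bonded to O2, with a formal plus on S8 and a formal minus on O2. Two bonds form, C9-C6 and O2-C3. C9-S8 drops to a single bond, C6-C3 drops to a single bond, and no bond breaks as drawn. The changed group therefore sits directly on a reacting atom: C6, which gains the bond to C9. Each product is an uncharged five-membered ring running O2, S8, C9, C6, C3. In it, C6 is a quaternary carbon holding the methyl group and the ethyl or 3-furyl group, and C9 holds the isopropyl group.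

For either member a barrier is the height above the separated molecules; no lower barrier is named where the two lie within 1.0 kcal/mol; the barriers are told in electronic energy, in the gas phase; the geometries come from B3LYP-D3(BJ)/def2-SVP for both levels.

The ethyl member's barrier stands at 23.8 kcal/mol and the 3-furyl member's at 20.4 kcal/mol at M06-2X/def2-TZVP; the 3-furyl member's is the lower by 3.4 kcal/mol.

The ethyl member comes to a barrier of 24.1 kcal/mol at ωB97M-V/def2-TZVP, the 3-furyl member to one of 20.7 kcal/mol; the 3-furyl member's is the lower by 3.4 kcal/mol.

With the change of level the ethyl member's barrier moves by +0.3 kcal/mol and the 3-furyl member's by +0.3 kcal/mol: taken as the 3-furyl member's barrier less the ethyl member's, the gap is -3.4 kcal/mol before the change and after, no move to the tenth.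

For the 481 pairs counted in this class, which 378 reactions make up, 0.3 kcal/mol is the median size of a barrier's move and 0.2 kcal/mol that of a gap's; eight of ten gaps move by 0.4 kcal/mol or less; of the 337 pairs whose gap is called at M06-2X/def2-TZVP, the order is kept at ωB97M-V/def2-TZVP by 320, turned round by none and too close to call for 17; the count holds this pair too.

For a further pair of this class, take the gap at M06-2X/def2-TZVP as the estimate of the gap at ωB97M-V/def2-TZVP, usually to within 0.4 kcal/mol; against a gap's 0.2 kcal/mol, a barrier's own median move is 0.3 kcal/mol: more, but not twice as much; these numbers are on the change of level alone, not on how true either level is.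

With 0.0 kcal/mol, the move of this pair's gap lies within the 0.4 kcal/mol that eight of ten keep; the order of the two holds, with the 3-furyl member the lower at M06-2X/def2-TZVP as at ωB97M-V/def2-TZVP.

How often such an estimate holds was counted on some computed cases of the class; for further cases it may hold less often.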